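`C=[CH:3]C.[H]/N=[CH:9]\[N:6](N)N`

C3-C9 forms, H3-N6 forms, C3-H3 breaks and N6-C9 breaks in `C=[CH:3]C.[H]/N=[CH:9]\[N:6](N)N>>[H]/N=[CH:9]\[C:3](=C)C.N[NH:6]N`. The bonds that change in this step: a carbon-carbon bond forms, a hydrogen-nitrogen bond forms, a carbon-hydrogen bond breaks and a carbon-nitrogen bond breaks; the members of its class, steps that start from two molecules, drawn from a public data set and recomputed here, share this pattern. The class takes in which changing bonds share an atom and leaves out all else in a structure; in size the members go up to 10 non-hydrogen atoms.

One molecule is propene. Its central carbon, C3, is the reacting one, and as drawn it carries a methyl group, H3 and a double bond to the terminal methylene carbon. The other molecule is an open chain of five non-hydrogen atoms, four of them nitrogen. Its one carbon, C9, carries a hydrogen, a double bond to an imine nitrogen with a hydrogen of its own, and a single bond to N6. Besides C9, N6 carries two amino groups, and it has no hydrogen on it. Both molecules are neutral as drawn. At the saddle point, C3, H3, N6 and C9 make up a ring of four atoms. New in the products: C9 now bears C3 in place of N6, which joins the imine carbon to the carbon carrying the methyl group and the methylene end. N6 now bears the former H3 along with its two amino groups, and that makes a chain of three nitrogens.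

Counted from the separated molecules: electronic energies, gas phase, geometries from B3LYP-D3(BJ)/def2-SVP throughout. At B3LYP-D3(BJ)/def2-SVP this step's barrier is 75.6 kcal/mol, at ωB97M-V/def2-TZVP 79.8 kcal/mol: a move by +4.2 kcal/mol. That move has a median of +4.6 kcal/mol in its class (130 steps computed alike) and runs from +3.1 kcal/mol to +6.4 kcal/mol in eight of ten: this step lies inside that span. Take the barrier at B3LYP-D3(BJ)/def2-SVP of a next step computed alike and add the median of its class; the barrier at ωB97M-V/def2-TZVP should lie within 1.8 kcal/mol of that: in the class itself that held for eight of ten or more of the steps. With nothing added this step's barriers at B3LYP-D3(BJ)/def2-SVP and at ωB97M-V/def2-TZVP lie 4.2 kcal/mol apart; the class's median added gives a sum of 80.2 kcal/mol, 0.4 kcal/mol away: within the allowance. The 130 steps counted include this step.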